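Which bonds have to be made and which broken to get from the left side to the right side of `C/[N+:2]([CH2-:9])=[CH:5]/C.N#CC[CH:1]=[CH2:6]>>C[N:2]1[CH2:9][C@@H:1](CC#N)[CH2:6][C@H:5]1C`?

The step drawn here, read from left to right, is a 1,3-dipolar cycloaddition of an azomethine ylide to an alkene.

Two bonds have to be made: C5-C6 and C9-C1. Neither side loses a whole bond between two atoms, yet two double bonds of the left side are gone on the right: C5-N2 drops to a single bond, and C6-C1 drops to a single bond.

Take the molecules one at a time. The ylide is `[CH2-:9]/[N+:2](C)=[CH:5]\C`. Its C9 is a methylene end with a formal negative charge, and its N2 carries a formal positive charge and a methyl group. Its C5 bears a methyl group and one hydrogen. The alkene is `[CH2:6]=[CH:1]CC#N`. Its C6 is a terminal methylene end, and its C1 bears one hydrogen and the cyanomethyl group. The pairing is crosswise: the methylene end C9 bonds to C1, the carbon with the cyanomethyl group, and C5, the carbon with the methyl group, bonds to the methylene end C6.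

The product is `C[C@@H:5]1[CH2:6][C@H:1](CC#N)[CH2:9][N:2]1C`, a neutral molecule with a saturated ring of five atoms, and both formal charges are gone. C1 and C5 are stereocentres in it, each with the configuration as drawn.

Throughout this class two molecules become one; the two reaction energies told here are taken between the separate, relaxed molecules of the two sides, as the product side's energy less the reactant side's; energies, geometries and harmonic frequencies alike come from B3LYP-D3(BJ)/def2-SVP, gas phase; 298.15 K, every species an ideal gas at 1 atm.

In electronic energy the reaction energy is -69.3 kcal/mol, in free energy -49.3 kcal/mol: this step's correction comes to +20.0 kcal/mol.

+15.4 kcal/mol is the entropy term by itself: two freely moving molecules have become one, which trades translation and rotation for vibration; zero-point energy and thermal enthalpy make up the other +4.6 kcal/mol of the correction.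

Over 22,021 computed steps of every class in which two molecules become one (up to 28 non-hydrogen atoms), +18.1 kcal/mol is the median correction, and from +16.1 kcal/mol to +19.7 kcal/mol lie four in five; for a step whose class is not counted, that gives: electronic reaction energy plus 18.1 kcal/mol, margin 2.0 kcal/mol. That margin comes from the classes counted, most of them cycloadditions, and does not hold for every class: many steps that join two molecules add only about 15 kcal/mol.

Narrowed to this class (449 counted steps) the median correction is +18.7 kcal/mol and four in five fall between +17.6 kcal/mol and +19.7 kcal/mol; the step told here stands over that range.

To estimate the reaction energy in free energy of a further step of this class, add 18.7 kcal/mol to its electronic reaction energy and allow 1.1 kcal/mol (how far that range reaches from its median); such a margin covers the correction alone and says nothing of how accurate either reaction energy is.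

Here the rule by the count of molecules yields -51.2 kcal/mol and the calculation -49.3 kcal/mol: a gap of 1.9 kcal/mol, inside that rule's margin of 2.0 kcal/mol.

The class's rule yields -69.3 kcal/mol plus 18.7 kcal/mol, that is -50.6 kcal/mol, and leaves 1.3 kcal/mol to the computed -49.3 kcal/mol: outside the class's margin of 1.1 kcal/mol; of the two the class's rule lands nearer.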